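I look at the drawing first. Here is the dimethylcarbamoyl member: `CN(C)C(=O)[CH2:1][CH2:2][O:6][C:7](C)=[O:3]>>C[C:7]([OH:3])=[O:6].CN(C)C(=O)[CH:1]=[CH2:2]`. Here is the oxazol-2-yl member: `C[C:7](=[O:3])[O:6][CH2:2][CH2:1]c1ncco1>>C[C:7]([OH:3])=[O:6].c1coc([CH:1]=[CH2:2])n1`. Both are acetate esters. O6 sits on C2, C2 sits on C1, and C1 carries H1 and the varied group. The two members differ only in that group. It stands directly on C1, an atom that gives up a bond. I commit to the bond changes now. H1-O3 forms. H1-C1 breaks, and C2-O6 breaks. C1-C2 rises to a double bond. O6-C7 rises to a double bond, and C7-O3 drops to a single bond. The reacting atoms are H1, C1, C2, O6, C7 and O3, a ring of six atoms at the transition state.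

What should the group do? The forecaster reasoned that C1 would take on partial negative character. A group that could stabilise this and conjugate with the new alkene should lower the barrier. The forecaster judged the amide carbonyl a weakened acceptor, since the nitrogen lone pair would feed into it. The forecaster argued that the oxazol-2-yl ring would accept charge and conjugate cleanly with the forming vinyl group. The forecaster expected the oxazol-2-yl member to have the lower barrier. It guessed a size for the gap as well.

Energies are given in electronic energy at ωB97M-V/def2-TZVP//B3LYP-D3(BJ)/def2-SVP in the gas phase, unless something else is named, and a barrier is counted from the reactant at its lowest located minimum. Now the barriers. The blind forecast that the oxazol-2-yl member would have the lower barrier does not hold: the barrier in electronic energy above the reactant at its lowest located minimum at ωB97M-V/def2-TZVP//B3LYP-D3(BJ)/def2-SVP in the gas phase for the oxazol-2-yl member, 46.5 kcal/mol, is higher than that for the dimethylcarbamoyl member, 45.0 kcal/mol. The size of the gap comes next. The blind forecast of 1.5 kcal/mol for the gap by which the oxazol-2-yl member would lie below the other, both barriers taken in electronic energy above the reactant at its lowest located minimum at ωB97M-V/def2-TZVP//B3LYP-D3(BJ)/def2-SVP in the gas phase, came out 3.0 kcal/mol too large. In the calculation, the barrier in electronic energy above the reactant at its lowest located minimum at ωB97M-V/def2-TZVP//B3LYP-D3(BJ)/def2-SVP in the gas phase of the dimethylcarbamoyl member lies 1.5 kcal/mol below that of the oxazol-2-yl member.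

I turn to the transition states. Bond orders are Wiberg bond orders in the IAO basis and charges are IAO charges, at B3LYP-D3(BJ)/def2-SVP. The group sits on C1, and H1-C1 is the bond that C1 gives up. At the transition state of the dimethylcarbamoyl member, H1-C1 is further along than C2-O6, and at the transition state of the oxazol-2-yl member, H1-C1 is further along than C2-O6. Then I take H1-O3, the bond to the acetate oxygen. At the transition state of the dimethylcarbamoyl member, H1-O3 is further along than C2-O6, and at the transition state of the oxazol-2-yl member, C2-O6 is less advanced than H1-O3.

Now the distances and charges, member beside member. The two members are about the same in the H1-O3 distance, the H1-C1 distance, the C2-O6 distance, the charge on H1, the charge on C2, the charge on O6 and the charge on O3, all at the transition state. One atom remains, the carbon that carries the group. The charge on C1 at the transition state of the dimethylcarbamoyl member, -0.42 e, is more negative than that at the transition state of the oxazol-2-yl member, -0.39 e. Where does the saddle point sit along the path? The transition state is central in both members. Where does the step end? The reaction energy in electronic energy between the separate, relaxed molecules of the two sides at ωB97M-V/def2-TZVP//B3LYP-D3(BJ)/def2-SVP in the gas phase for the oxazol-2-yl member, 16.1 kcal/mol, is lower than that for the dimethylcarbamoyl member, 18.9 kcal/mol. One last check on the barriers. The barrier in electronic energy above the reactant at its lowest located minimum at B3LYP-D3(BJ)/def2-SVP in the gas phase for the dimethylcarbamoyl member, 41.3 kcal/mol, is lower than that for the oxazol-2-yl member, 42.9 kcal/mol.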